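`COC(=O)[N:4]=[N+:6]=[N-:2].C1COC([C:7]#[CH:3])O1`

Two bonds have to be made, N4-C7 and N2-C3, and as drawn none has to be broken: `COC(=O)[N:4]=[N+:6]=[N-:2].C1COC([C:7]#[CH:3])O1>>COC(=O)[n:4]1[n:6][n:2][cH:3][c:7]1C1OCCO1`. The step drawn here, read from left to right, is a 1,3-dipolar cycloaddition of an azide to an alkyne.

Take the two partners one at a time. The azide `COC(=O)[N:4]=[N+:6]=[N-:2]` is a chain of three nitrogens: N4 carries the ester group, N6 sits in the middle with the formal plus charge, and N2 is the open end with the formal minus charge. The alkyne `[CH:3]#[C:7]C1OCCO1` has C7 carrying the ring with two oxygens, while C3 is the bare end with its hydrogen. Reading the labels, the nitrogen that bears the ester group ends up bonded to the carbon that bears the oxygen ring, and the open nitrogen end ends up bonded to the carbon with the hydrogen.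

The product `COC(=O)[n:4]1[n:6][n:2][cH:3][c:7]1C1OCCO1` holds a new five-membered ring of three nitrogens and two carbons. Its ester group and its oxygen ring stand on neighbouring ring atoms. C7-C3, the triple bond of the alkyne, and N6-N2, the outer bond of the azide, stay in that ring as links. The hydrogen on C3 stays on that carbon in the product. The ester group and the oxygen ring ride along as drawn, with no bond of theirs on the list of bonds to make.

The labels settle which atoms join which. What a bench chemist wants from the calculation is plain: the height of the climb, and the place of the transition state on the way.

For the numbers, unless something else is named, barriers are counted from the complex of the two partners and given in electronic energy, in the gas phase, at B3LYP-D3(BJ)/def2-SVP. For the bonds, by bond order is meant the Wiberg bond order in the IAO basis.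

Look at N4 and C7, and at N2 and C3. 25% into the stretch of the path in which the bonds change, the electronic energy at B3LYP-D3(BJ)/def2-SVP in the gas phase stands at 19.2 kcal/mol above the complex of the two partners; N4-C7 is 2.26 Å long (bond order 0.19), N2-C3 is 2.22 Å long (0.24).

Where does the transition state lie on that stretch? 32% of the stretch of the path in which the bonds change lies before the transition state.

How high does it stand? The calculation gives a 19.8 kcal/mol barrier at B3LYP-D3(BJ)/def2-SVP in the gas phase, in electronic energy, above the complex of the two partners. The same saddle point comes out as a 24.8 kcal/mol barrier at ωB97M-V/def2-TZVP//B3LYP-D3(BJ)/def2-SVP in the gas phase, in electronic energy, above the complex of the two partners.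

How far have the two new bonds come at that saddle point? The two forming bonds have made 23% of their change in bond order at the transition state, on average: by that measure (under 40% early, over 60% late) it is early; where it lies on the way, in per cent of the stretch, is another measure. The path has a single stage.

Beyond the saddle point, look again at N4 and C7, and at N2 and C3. 50% into the stretch of the path in which the bonds change, the electronic energy at B3LYP-D3(BJ)/def2-SVP in the gas phase stands at 14.6 kcal/mol above the complex of the two partners; N4-C7 is 2.03 Å long (bond order 0.48), N2-C3 is 1.90 Å long (0.61). In the calculation, from the point at 50% of that stretch the energy has 75.5 kcal/mol yet to fall to the minimum at the product end of the path. Computed for the step as drawn, there is a reaction energy of -60.9 kcal/mol at B3LYP-D3(BJ)/def2-SVP in the gas phase, in electronic energy, between the minima at the two ends of the path.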